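Notes on `N#CC[N:9]=[N+:8]=[N-:1].[CH:4]#[CH:7]>>N#CC[n:9]1[n:8][n:1][cH:7][cH:4]1`: the bonds to make are N9-C4 and N1-C7. The step drawn here, read from left to right, is a 1,3-dipolar cycloaddition of an azide to an alkyne. On the left stands the azide, a chain of three nitrogens, N9, N8 and N1. N9 carries a methylene group, and that methylene carries a cyano group. N8, in the middle of the chain, has a formal positive charge. N1, at the terminal position, has a formal negative charge and N8 as its sole neighbour. The partner is ethyne, with C4 and C7 joined by a triple bond and one hydrogen on each carbon. On the right stands one molecule, a triazole: a five-membered ring of N9, N8, N1, C7 and C4, with no formal charges drawn. The triple bond between C4 and C7 is gone, and those two carbons are ring neighbours. N9 is the one ring atom with a carbon substituent outside the ring, the cyanomethyl group. The comparison is of electronic energies in the gas phase; the geometries come from B3LYP-D3(BJ)/def2-SVP and stay the same at both levels; by reaction energy is meant the difference between the separate, relaxed molecules of the two sides. For this step the calculation gives a reaction energy of -75.6 kcal/mol at B3LYP-D3(BJ)/def2-SVP and of -68.1 kcal/mol at B3LYP-D3(BJ)/def2-TZVP, a shift of +7.5 kcal/mol. In this class, with 427 steps counted, the median shift is +8.2 kcal/mol and eight of ten fall between +7.1 kcal/mol and +9.3 kcal/mol; this step is among those counted and lies inside that span. For a further step in this class, add 8.2 kcal/mol to its reaction energy at B3LYP-D3(BJ)/def2-SVP to estimate the one at B3LYP-D3(BJ)/def2-TZVP, give or take 1.1 kcal/mol, that span's farthest reach from its median; the margin tells how well the one level can stand in for the other in this class, not how accurate either is. This step by the rule: -75.6 kcal/mol plus 8.2 kcal/mol comes to -67.4 kcal/mol, where B3LYP-D3(BJ)/def2-TZVP gives -68.1 kcal/mol; the difference, 0.7 kcal/mol, is inside the margin.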